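`CCOC(=O)[C:9]1=[CH:3][C@@H:1]2[C:2](C(F)(F)F)=[CH:4][C@H:8]1[C:10](=O)[O:7]2`

Trust only what the drawing shows. C8 carries C10 of the bridge and stands next to C9, which bears the ester group. C1 carries O7 of the same bridge and stands next to C2, which bears the trifluoromethyl group. C10 and O7 are bonded to each other, and C10 also holds a doubly bonded oxygen. The step as drawn: `CCOC(=O)[C:9]1=[CH:3][C@@H:1]2[C:2](C(F)(F)F)=[CH:4][C@H:8]1[C:10](=O)[O:7]2>>O=[C:10]=[O:7].CCOC(=O)[c:9]1[cH:8][cH:4][c:2](C(F)(F)F)[cH:1][cH:3]1`. As drawn, from left to right, this step is a retro-Diels-Alder loss of carbon dioxide from the bicyclic adduct of a 2-pyrone and an alkyne. C8-C10 and C1-O7 break. The six-membered carbon ring ends up as a benzene ring with the ester group and the trifluoromethyl group on it.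

What would one expect from these structures alone? The forecaster reasoned that the step should release a great deal of energy, since a benzene ring and a very stable small molecule would be made. It concluded that the transition state should therefore sit on the reactant side. The forecaster argued that both breaking bonds must lengthen while the gain from the new ring would come only late, and it put a figure on the barrier on those grounds. The forecaster expected C1-O7 to run ahead of C8-C10, since it judged the carbon-oxygen bond the weaker and more polar of the two. It pictured partial positive character at C1 and expected the ester group on C9 to make C8-C10 lag. The forecaster expected a single stage with no intermediate, since the second bond should collapse once the first was loosened.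

Now the calculation, bond by bond. Throughout, energies are given in electronic energy at B3LYP-D3(BJ)/def2-SVP in the gas phase, unless something else is named, and a barrier is counted from the minimum at the reactant end of the path. By bond order is meant the Wiberg bond order in the IAO basis, by charge the IAO charge.

What do C8-C10 and C1-O7 measure on the climb? 23% into the stretch of the path in which the bonds change, the electronic energy at B3LYP-D3(BJ)/def2-SVP in the gas phase stands at 13.3 kcal/mol above the minimum at the reactant end of the path; C8-C10 is 1.68 Å long (bond order 0.75), C1-O7 is 1.79 Å long (0.63).

Where does the transition state lie? The transition state lies at 36% of the stretch of the path in which the bonds change. The blind forecast that the transition state would be early holds: judged by how far the bond changes have come, the transition state is early.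

Which of the two bonds stands further along at that saddle point? C1-O7 is further along than C8-C10 at the transition state.

At what point does each bond reach the middle of its change? C1-O7 reaches half of its change at 37% of the stretch of the path in which the bonds change, and C8-C10 reaches half of its change at 49% of that stretch.

Do the two bonds change at the same moment, or one after the other? The blind forecast that C1-O7 would change before C8-C10 along the path has the numbers leaning in its favour: they put C1-O7 ahead, though not by enough on every measure for a firm call.

Does the path stop anywhere on the way, at an intermediate between its two ends? The forecast that the path would run in one stage holds: the path runs in one stage.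

How high is the pass? The larger basis gives a 20.4 kcal/mol barrier in electronic energy above the minimum at the reactant end of the path at ωB97M-V/def2-TZVP//B3LYP-D3(BJ)/def2-SVP in the gas phase. The path's own profile has a 15.5 kcal/mol barrier in electronic energy above the minimum at the reactant end of the path at B3LYP-D3(BJ)/def2-SVP in the gas phase. The blind forecast of 27.0 kcal/mol for the barrier in electronic energy above the minimum at the reactant end of the path at B3LYP-D3(BJ)/def2-SVP in the gas phase lies 11.5 kcal/mol over the calculated value.

What remains of C8-C10 and C1-O7 on the far side of the transition state? 96% into the stretch of the path in which the bonds change, the electronic energy at B3LYP-D3(BJ)/def2-SVP in the gas phase stands at 22.3 kcal/mol below the minimum at the reactant end of the path; C8-C10 is 2.35 Å long (bond order 0.08), C1-O7 is 2.32 Å long (0.03). The point at 96% of that stretch is not the path's end: its energy stands 31.4 kcal/mol above the minimum at the product end of the path. The calculation finds a reaction energy of -53.7 kcal/mol in electronic energy between the minima at the two ends of the path at B3LYP-D3(BJ)/def2-SVP in the gas phase.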